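`C[BH-:9](C)[O+:7]=[C:1](C)CC1CC1`

Notes to self, starting from the drawing. B9 carries two methyl groups and H9, and it is bonded to O7; C1, at the other end of O7, carries a methyl group and a methylene group that leads on to a cyclopropyl ring. The reaction as drawn is `C[BH-:9](C)[O+:7]=[C:1](C)CC1CC1>>C[B:9](C)[O:7][C@H:1](C)CC1CC1`. As drawn, from left to right, this step is a hydride shift from boron to carbon in the Lewis adduct of a borane and a carbonyl compound.

Take the adduct on the left. B9 has four neighbours: the two methyl carbons, H9 and O7. It is drawn with a formal negative charge. O7 has two neighbours, B9 and C1, and is drawn with a formal positive charge. The two formal charges cancel, and the adduct is neutral overall. C1-O7 is drawn as a double bond, and C1 has three neighbours: O7, the methyl carbon and the methylene carbon.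

Now the right side, which is again one molecule, this time with no formal charges. B9 has three neighbours: the two methyl carbons and O7. O7 still links B9 and C1. C1 has four neighbours: O7, the former H9, the methyl carbon and the methylene carbon. These four are all different, and the drawing gives C1 a defined configuration.

Bookkeeping across the arrow. H9-C1 forms. B9-H9 breaks. C1-O7 drops to a single bond. B9-O7 is drawn as a single bond on both sides, and the drawing alone has nothing further to say about it. H9 is the only atom that changes its neighbours: it starts on B9 and ends on C1, two atoms that are joined through O7. The methyl groups on B9, the methyl group on C1 and the methylene group all stay where they are.

The cyclopropyl ring has three carbon atoms and is drawn intact on both sides. The methylene group stands between that ring and C1, so the ring is bonded to no atom that changes its bonding.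

Counted from the minimum at the reactant end of the path, the energies are electronic, at B3LYP-D3(BJ)/def2-SVP in the gas phase; how far a bond has come is measured by the share made of its change in Wiberg bond order from end to end of the path. The barrier comes to 12.2 kcal/mol, the reaction energy to -40.1 kcal/mol. The saddle point has H9-C1 at 1.97 Å (bond order 0.09) and B9-H9 at 1.26 Å (bond order 0.81). On the mean the two forming and breaking bonds have come 12% of their way at the saddle point; the 180 steps of its class computed alike show a median of 11%, eight of ten between 4% and 14%: this step lies inside that span. Cut in two at their median reaction energy, -37.6 kcal/mol, these steps part so: the more downhill half has its saddle points at a median of 12%, the other half at 9%: 3 points apart, the more downhill half the further along, but step by step the tie is weak (a correlation of -0.23 between reaction energy and progress; short of -0.50): in this class the two halves do not part clearly; this step is of the more downhill half. Its class beside two others computed alike, in the order of their median reaction energies; each gives that median and the median of how far the bonds have come at the saddle points: this step's class, 180 steps: -37.6 kcal/mol, 11%; a hetero-Diels-Alder reaction of a diene with a heterodienophile, 617 steps: -15.4 kcal/mol, 43%; a [3,3]-sigmatropic shift of an allylic azide (Winstein rearrangement), 47 steps: +3.7 kcal/mol, 53%. On a next step of this step's class allow for 7 points to either side of the class's median: eight of ten or more of its steps lie within that.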